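Faced with `C[C:7](=[O:5])/[CH:3]=[CH:2]\[O:9][SiH2:6]c1ccc(C#N)cc1>>C/[C:7]([O:5][SiH2:6]c1ccc(C#N)cc1)=[CH:3]/[CH:2]=[O:9]`, the forecaster pictured one silicon passing between two oxygens through a cyclic arrangement of O5, C7, C3, C2, O9 and Si6. The step drawn here, read from left to right, is a 1,5-shift of a silyl group between the two oxygens of a silyl enol ether of a 1,3-dicarbonyl compound.

I read the drawing myself now. Si6 sits on O9 and carries two hydrogens and an aryl ring with a cyano group. O5 is the carbonyl oxygen on C7, and C7 also bears a methyl group. The drawing fixes the bonds. O5-Si6 forms and O9-Si6 breaks. C7-C3 rises to a double bond and C2-O9 rises to a double bond. O5-C7 drops to a single bond and C3-C2 drops to a single bond. That much is settled.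

Now the reasoning from the structures alone. The forecaster thought silicon would expand its coordination readily. It pictured a transition state with two partially bonded oxygens on silicon. It reasoned that the aryl ring with its cyano group would make silicon more electrophilic. The forecaster expected both silicon-oxygen distances to be stretched beyond a normal single bond, with O9-Si6 marginally shorter than O5-Si6. It judged the two ends of the path to be close in energy. The forecaster concluded that a shift through such a symmetric-looking arrangement should have its transition state near the midpoint. The forecaster expected the same ring to lower the barrier somewhat. It guessed a single figure for that barrier.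

I turn to the calculation and take the geometry first. The bond that must break starts with O9-Si6 at 1.72 Å at the reactant end of the path. Next comes O9-Si6 at 1.91 Å at the transition state. The forecast of 1.95 Å for O9-Si6 was 0.04 Å too long, which counts as a hit.

Now the bond that must form. The path ends with O5-Si6 at 1.72 Å at the product end of the path. Back on the optimised structure I find O5-Si6 at 1.90 Å at the transition state. The forecast of 2.00 Å for O5-Si6 was 0.10 Å too long, which counts as a hit. O5-Si6 at the transition state, 1.90 Å, and O9-Si6, 1.91 Å, are about the same.

I want bond orders next. The bond orders are of Wiberg's kind, in the IAO basis and the charges are IAO charges, at B3LYP-D3(BJ)/def2-SVP. The two silicon bonds show an O5-Si6 bond order of 0.47 at the transition state and an O9-Si6 bond order of 0.46. The chain carries a C7-C3 bond order of 1.34 and a C2-O9 bond order of 1.42. Its other two bonds show an O5-C7 bond order of 1.39 and a C3-C2 bond order of 1.40.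

I check the charges atom by atom. Si6 begins with a charge of 0.99 e on Si6 at the reactant end of the path and reaches a charge of 0.97 e on Si6 at the transition state. O9 begins with a charge of -0.52 e on O9 at the reactant end of the path and reaches a charge of -0.46 e on O9 at the transition state. O5 begins with a charge of -0.45 e on O5 at the reactant end of the path and reaches a charge of -0.47 e on O5 at the transition state.

How far has each silicon bond come? O5-Si6 has made 62% of its change in bond order. O9-Si6 has made 40% of its change in bond order. The two forming and breaking bonds have made 51% of their change in bond order on average, and the pair shows a synchronicity of 0.79 at the transition state. The blind forecast that the transition state would be central holds: the transition state is central.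

The energy is the one question left. Energies are given in electronic energy at M06-2X/def2-TZVP//B3LYP-D3(BJ)/def2-SVP in the gas phase, unless something else is named, and a barrier is counted from the minimum at the reactant end of the path. The step has a reaction energy in electronic energy between the minima at the two ends of the path at M06-2X/def2-TZVP//B3LYP-D3(BJ)/def2-SVP in the gas phase that comes to 1.0 kcal/mol. Now the climb itself. Keeping the structures of the saddle point and of the minima on both sides as B3LYP-D3(BJ)/def2-SVP gave them, the barrier in electronic energy above the minimum at the reactant end of the path in the gas phase is 4.6 kcal/mol at B3LYP-D3(BJ)/def2-SVP, 4.7 kcal/mol at B3LYP-D3(BJ)/def2-TZVP, 3.1 kcal/mol at PBE0-D3(BJ)/def2-SVP, 3.6 kcal/mol at ωB97M-V/def2-TZVP and 4.7 kcal/mol at M06-2X/def2-TZVP. The blind forecast of 18.0 kcal/mol for the barrier in electronic energy above the minimum at the reactant end of the path at M06-2X/def2-TZVP//B3LYP-D3(BJ)/def2-SVP in the gas phase was 13.3 kcal/mol too high.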